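`C[n:3]1[n:5][n:2][c:6](-c2ccccc2C(F)F)[n:1]1`

C6-N2 and N3-N5, in `C[n:3]1[n:5][n:2][c:6](-c2ccccc2C(F)F)[n:1]1>>C[N-:3][N+:1]#[C:6]c1ccccc1C(F)F.[N:5]#[N:2]`, are the two bonds that break, and no bond forms between atoms that were apart. One molecule goes in, two come out, and the drawing shows no reagent, acid or base alongside. The starting material is a neutral ring of five atoms, four nitrogens and one carbon, with no formal charge on any of them. It carries a methyl group on one nitrogen and a benzene ring on the carbon. In the drawing N3 holds that methyl group and stands between N1 and N5, while C6 holds the benzene ring and stands between N1 and N2. N2 and N5 are direct neighbours, the two ring atoms that touch neither each other's substituents nor N1. On the benzene ring, the carbon next to the one bonded to C6 carries a difluoromethyl group, a carbon with two fluorines and one hydrogen. N5 and N2 leave as a molecule of dinitrogen, held by a triple bond. What remains is an open chain in which C6-N1 is a triple bond, N1 bears a positive charge and N3 bears a negative charge.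

This reaction's class has a card (a summary in numbers, counted over reactions of one class), which rests on 35 reactions of our own computing; each is, as drawn, a loss of dinitrogen from a 2-substituted tetrazole to a nitrile imine; these reactions all start from a 2-methyl-5-phenyltetrazole with a group in the ortho position. Measured from the minimum at the reactant end of the path, every barrier here is an electronic energy at ωB97M-V/def2-TZVP//B3LYP-D3(BJ)/def2-SVP in the gas phase. 50.4 kcal/mol is the card's median barrier, and 49.3 kcal/mol to 51.1 kcal/mol holds eight of ten of its barriers. The card's test on itself: each member is left out in turn and given the median of the others; the mean absolute error is 0.6 kcal/mol, and 100% of the estimates lie within two kcal/mol. Left out in its turn, this reaction is given 50.4 kcal/mol. Computed, this reaction's barrier comes to 50.0 kcal/mol. Among the card's barriers this one lies inside the span that holds eight of ten. By 0.4 kcal/mol the estimate is too high: a miss smaller than the card's mean error, 0.6 kcal/mol. At the saddle point, eight of ten of the card's reactions show C6-N2 at 1.79 Å to 1.83 Å; estimate 1.81 Å, calculation 1.80 Å; eight of ten of the card's reactions show N3-N5 at 2.10 Å to 2.16 Å; estimate 2.13 Å, calculation 2.15 Å.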